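The bonds to be made and broken between the named atoms can be read from the reaction as drawn: `CC(=O)[C@H]1[N:8]([CH3:1])[CH2:3]1>>CC(=O)[C@H]1[N+:8]([CH2-:1])=[CH:3]1.[H][H]`. The steps classed with this one are steps that start from one molecule, taken from two public data sets and computed anew; they share one pattern of bonds with it: a hydrogen-hydrogen bond forms, two carbon-hydrogen bonds break and a carbon-nitrogen single bond becomes a double bond. Of a structure only the changing bonds, and which of them have an atom in common, decide on membership; 7 non-hydrogen atoms is the largest member's size.

H1-H3 forms, while C1-H1 breaks and C3-H3 breaks, and H1 and H3 start on different carbons. The reactant is an aziridine, a three-membered ring of one nitrogen and two carbons, and it is drawn with no formal charge. Its nitrogen, N8, carries a methyl group, and the methyl carbon C1 holds H1 as one of its three hydrogens. C3 is the ring methylene, with H3 as one of its two hydrogens. The remaining ring carbon has no label: it is a stereocentre, bonded to both N8 and C3, and it bears one hydrogen and an acetyl group. The two carbons that give up hydrogen, C1 and C3, are both attached to N8 and share no bond with each other. New in the organic product is a double bond drawn from N8 to C3, which now bears one hydrogen. N8 bears a formal positive charge, and C1, now a methylene end with two hydrogens, bears a formal negative charge. The second product is a separate molecule of dihydrogen.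

One level throughout, B3LYP-D3(BJ)/def2-SVP, geometries and harmonic frequencies included; 298.15 K, an ideal gas at 1 atm; in this class one molecule passes through the saddle point; each barrier is taken from the minimum at the reactant end of the path. Three terms lead from the electronic barrier to the free energy of activation: zero-point energy, thermal enthalpy, and minus the temperature times the entropy, each as a change. For this step the calculation gives 83.2 kcal/mol in electronic energy and 77.5 kcal/mol in free energy: its correction is -5.7 kcal/mol. -5.8 kcal/mol is the median correction over 40 of the class's steps, and -6.7 kcal/mol to -4.6 kcal/mol holds four in five of them; the step told here lies inside that range. An estimate for a further step of the class: its electronic barrier with 5.8 kcal/mol taken off, give or take 1.2 kcal/mol; at least four counted steps in five bear that out. Tried on this step: 83.2 kcal/mol with 5.8 kcal/mol taken off comes to 77.4 kcal/mol; the calculation gives 77.5 kcal/mol: 0.1 kcal/mol off, inside the margin. On the same geometries the more reliable ωB97M-V/def2-TZVP gives this step an electronic barrier of 91.3 kcal/mol.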